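Note to self, the bonds to make and break in `C=C[C:5]#[N+:3][O-:9].O=C1C=CC(=O)N1C[CH:2]=[CH2:7]>>C=C[C:5]1=[N:3][O:9][C@@H:2](CN2C(=O)C=CC2=O)[CH2:7]1`: C5-C7 and O9-C2 are the new ones, and no bond breaks outright. C5-N3 drops to a double bond and C7-C2 drops to a single bond. N3-O9 is drawn single on both sides.

Now the structures. `C=C[C:5]#[N+:3][O-:9]` is a nitrile oxide: C5 carries a vinyl group and is triple-bonded to N3, N3 bears a formal plus, and O9 on N3 bears a formal minus. In the three-atom unit C5, N3, O9, the two ends are C5 and O9, and those are the atoms that gain new bonds. The other molecule, `[CH2:7]=[CH:2]CN1C(=O)C=CC1=O`, has an allyl group on the imide nitrogen. Its double bond runs between C2, the inner carbon, and C7, the terminal methylene carbon. C2 is joined to the methylene that leads to the imide nitrogen. Two further carbon-carbon double bonds are present, the vinyl group on C5 and the one inside the imide ring, and both stand unchanged in the product as drawn.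

Reading the product `C=C[C:5]1=[N:3][O:9][C@@H:2](CN2C(=O)C=CC2=O)[CH2:7]1`: C5 is bonded to C7 and O9 to C2, so a five-membered ring closes, running C5, N3, O9, C2, C7. The oxygen ends up on the substituted carbon C2, and the terminal carbon C7 ends up on C5. C5 keeps its vinyl group, C2 is a stereocentre as drawn, and the formal charges at N3 and O9 are gone. At the saddle point the reacting atoms C5, N3, O9, C2 and C7 form a ring of five atoms. How high is the barrier to get there?

Each number in a solvent rests on single points at the gas-phase geometries, in electronic energy at B3LYP-D3(BJ)/def2-SVP, and is set against the gas phase; the barrier is counted from the complex of the two partners; up to 0.5 kcal/mol counts as about the same. For this ring closure the calculation finds a barrier of 14.3 kcal/mol in the gas phase. With the conductor-like model, acetonitrile lowers the barrier by 1.0 kcal/mol; toluene lowers it by 0.5 kcal/mol: the second counts as about the same as in the gas phase. With SMD, acetonitrile lowers the barrier by 1.0 kcal/mol; toluene lowers it by 0.2 kcal/mol: the second counts as about the same as in the gas phase. Which of the two continuum models is used, the conductor-like one or SMD, moves the barrier by no more than 0.5 kcal/mol for either solvent. Charges are IAO charges. The labelled atoms are C5, N3 and O9 of the nitrile oxide and C2 and C7 of the allyl double bond, and at them C5-C7 and O9-C2 form, C5-N3 drops to a double bond, C7-C2 drops to a single bond, and N3-O9 is drawn single on both sides. Signs aside, the labelled atoms bear 0.12 e less charge at the transition state than at the reactant end of the path. Take 100 steps computed alike whose labelled atoms bear over 0.10 e less charge, signs aside, at the transition state: acetonitrile in the conductor-like model lowers the barrier in 31 of them, leaves it about the same in 36 and raises it in 33; this step is among the 31 with the lower barrier; in SMD acetonitrile lowers this step's barrier.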